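Where on its path does the saddle point of the step `C[C:6]1=[C:2](C=O)[C@@H:3]2[O:1][C:10](=O)[C@@:5]1(C(F)(F)F)[CH:7]=[CH:8]2>>O=[C:10]=[O:1].C[c:6]1[c:5](C(F)(F)F)[cH:7][cH:8][cH:3][c:2]1C=O` lie, and where does that place the step among others of its class?

C5-C10 and C3-O1 have to break, and no bond has to be made between atoms that stand apart in the reactant. The reactant `C[C:6]1=[C:2](C=O)[C@H:3]2[CH:8]=[CH:7][C@:5]1(C(F)(F)F)[C:10](=O)[O:1]2` is a bicyclic lactone with two bridgehead carbons, C3 and C5, joined by three bridges of two atoms each: C2 and C6, C7 and C8, O1 and C10. Two of these bridges carry the drawn carbon-carbon double bonds, C6-C2 and C7-C8. The third is the ester link, with O1 on C3 and C10 on C5, and C10 also holds the carbonyl oxygen. The carbocycle of C3, C2, C6, C5, C7 and C8 has six ring atoms. The products are carbon dioxide `O=[C:10]=[O:1]`, made of C10 with its two oxygens, and the benzene derivative `Cc1c(C=O)cccc1C(F)(F)F`, whose ring is that carbocycle.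

As drawn, from left to right, this step is a retro-Diels-Alder loss of carbon dioxide from the bicyclic adduct of a 2-pyrone and an alkyne.

The account of the step runs through the bonds. C5-C10 breaks and C3-O1 breaks, which removes the ester bridge from both bridgeheads. O1-C10 rises to a double bond, and carbon dioxide is complete. C5-C7, C5-C6, C8-C3 and C3-C2 are drawn single in the reactant and gain double-bond character in the benzene ring. C7-C8 and C6-C2 are drawn double in the reactant and stand as bonds of that ring in the product.

The reacting atoms carry different groups. C5 bears the trifluoromethyl group and lies next to C6, which bears a methyl group. C3 bears a hydrogen and lies next to C2, which bears the formyl group. C5 thus has four bonds to heavy atoms in the reactant, and C3 has three and a hydrogen. C7 and C8 bear one hydrogen each. Around the product ring the groups stand on neighbouring atoms: trifluoromethyl on C5, methyl on C6, formyl on C2, with C3, C8 and C7 each bearing a hydrogen.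

Counted from the minimum at the reactant end of the path, the energies are electronic, at B3LYP-D3(BJ)/def2-SVP in the gas phase; how far a bond has come is measured by the share made of its change in Wiberg bond order from end to end of the path. The barrier comes to 14.8 kcal/mol, the reaction energy to -52.0 kcal/mol. The saddle point has C5-C10 at 1.83 Å (bond order 0.57) and C3-O1 at 1.89 Å (bond order 0.46). 41%: so far, on the mean, the two breaking bonds have come at the saddle point; over 372 steps of the class, computed alike, the median is 39%, and the middle eight tenths run from 36% to 41%: this step lies at the upper edge of that span, within a point of its end. Halved at the median of their reaction energies, -53.4 kcal/mol, these steps show a median of 39% at the saddle points of the more downhill half and of 39% in the other half: within a point of each other: in this class the two halves do not part; this step is of the less downhill half. Its class beside two others computed alike, in the order of their median reaction energies; each gives that median and the median of how far the bonds have come at the saddle points: this step's own class, 372 steps: -53.4 kcal/mol, 39%; 221 steps of the kind a [3,3]-sigmatropic rearrangement of an allylic imidate to an amide (the Overman type): -20.4 kcal/mol, 44%; 35 steps of the kind a 1,3-dipolar cycloaddition of a nitrone to a carbonyl group: -6.6 kcal/mol, 47%. Over the steps of this step's class the bond in C5-C10's place is the further along at the saddle point in 0 of every 100, the one in C3-O1's place in 83; in 17 the two are level or no call can be made; for this step no call can be made. A next step of this step's class has 3 points to allow for around the class's median: eight of ten or more of its steps keep within that.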